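`C/[CH:3]=[CH:2]\CC#N.Clc1ccc([C:8](=[O:5])[O:10][OH:4])cc1>>C[C@H:3]1[C@@H:2](CC#N)[O:4]1.Clc1ccc([C:8]([OH:5])=[O:10])cc1`

`C/[CH:3]=[CH:2]\CC#N.CC(C)[C:8](=[O:5])[O:10][OH:4]>>C[C@H:3]1[C@@H:2](CC#N)[O:4]1.CC(C)[C:8]([OH:5])=[O:10]`

The pair shown is made of two reactions of a single class: from left to right as drawn, an epoxidation of an alkene by a peracid (the Prilezhaev reaction) each time.

A single group separates the two reactions: C8 carries a 4-chlorophenyl ring in the 4-chlorophenyl member and an isopropyl group in the isopropyl member. The left-hand side of each reaction holds two molecules. One is an alkene, with a methyl group on C3, a cyanomethyl group on C2 and the double bond between these two carbons. The other is the peracid of that member, whose peroxy chain runs from C8 through O10 and O4 to H4, with O5 as the carbonyl oxygen on C8. The right-hand side also holds two molecules: an epoxide, which is a three-membered ring bearing a methyl group and a cyanomethyl group, and the carboxylic acid of that member. In both reactions alike, the right-hand side has three bonds that the left-hand side lacks: C3-O4, C2-O4 and H4-O5. Two bonds are gone: O4-H4 and O4-O10. C3-C2 drops to a single bond, as does C8-O5, and O10-C8 rises to a double bond. The changed group is bonded to C8 on both sides, so it sits on an atom whose bonds to O5 and O10 change. On the left-hand side, O10 stands between C8 and O4. On the right-hand side, the group belongs to the carboxylic acid, and the epoxide holding C3, C2 and O4 carries no part of it.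

Both reaction energies are defined alike: the difference between the separate, relaxed molecules of the two sides, with the left-hand side subtracted; structures are not part of the comparison: reactants and products are those optimised at B3LYP-D3(BJ)/def2-SVP for both levels; a difference of 1.0 kcal/mol or less is too close to call; above that, the lower reaction energy is the more negative or less positive one; the reaction energies compared are electronic ones, for the gas phase. The 4-chlorophenyl member has a reaction energy of -51.1 kcal/mol at B3LYP-D3(BJ)/def2-SVP, the isopropyl member one of -50.0 kcal/mol, so that the 4-chlorophenyl member lies 1.1 kcal/mol lower. At B3LYP-D3(BJ)/def2-TZVP, -48.4 kcal/mol is computed as the reaction energy of the 4-chlorophenyl member, -46.9 kcal/mol as that of the isopropyl member; the 4-chlorophenyl member's reaction energy is the lower of the two, by 1.5 kcal/mol. On paper, the isopropyl member's reaction forwards and the 4-chlorophenyl member's backwards add up to an exchange, whose energy is the isopropyl member's reaction energy less the 4-chlorophenyl member's. The step from B3LYP-D3(BJ)/def2-SVP to B3LYP-D3(BJ)/def2-TZVP changes the reaction energy of the 4-chlorophenyl member by +2.7 kcal/mol and that of the isopropyl member by +3.1 kcal/mol; with its sign, the difference is +1.1 kcal/mol before and +1.5 kcal/mol after the change, 0.4 kcal/mol apart. In this class, where 570 pairs of 412 reactions are counted, the median shift of a reaction energy is 2.9 kcal/mol in size, the median change of a difference 0.2 kcal/mol; eight in ten differences change by 0.5 kcal/mol or less; a lower member is named at B3LYP-D3(BJ)/def2-SVP in 314 pairs; at B3LYP-D3(BJ)/def2-TZVP that member stays lower in 302, gives way in none, and the call is too close in 12; this pair was itself counted. On a further pair from this class, take the difference at B3LYP-D3(BJ)/def2-TZVP to be its value at B3LYP-D3(BJ)/def2-SVP: within 0.5 kcal/mol of that value eight times out of ten; the ranking is kept in 302 of 314 ranked pairs; single reaction energies are shifted at least twice as much, 2.9 kcal/mol against 0.2 kcal/mol in the median; the accuracy of either level is not what these counts test. The rule, applied to this pair, misses by 0.4 kcal/mol, within the 0.5 kcal/mol allowed; and the 4-chlorophenyl member keeps the lower reaction energy from B3LYP-D3(BJ)/def2-SVP to B3LYP-D3(BJ)/def2-TZVP.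

How often such an estimate holds was counted on some computed cases of the class; for further cases it may hold less often.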